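Notes on this one, for later. The forecaster could see the structures, the bonds that change, the level, the medium and the question. It could see no number from the calculation.

Here is the step as drawn: `CC[CH:3]=[C:4]=O.CC[C:2](C)=[C:6]=O>>CC[C@H:3]1[C:4](=O)[C@:2](C)(CC)[C:6]1=O`.

As drawn, from left to right, this step is a [2+2] cycloaddition of two ketenes to a cyclobutane-1,3-dione.

Partner A is `CC[CH:3]=[C:4]=O`, which bears C3 and C4, and partner B is `CC[C:2](C)=[C:6]=O`, which bears C2 and C6.

C3 carries an ethyl group and a hydrogen, and C2 carries an ethyl group and a methyl group. C4 and C6 are the central ketene carbons, each bonded to an oxygen. The drawn product has a four-membered ring with two carbonyl groups facing each other across it. Two bonds form, C3-C6 and C4-C2. C3-C4 drops to a single bond, and C2-C6 drops to a single bond. In the product, C4 and C6 each sit between C3 and C2.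

Now the forecaster's route. The forecaster reasoned that the terminal carbon of a ketene would be nucleophilic and that the central carbon would be strongly electrophilic. It reasoned that C3 would push electron density toward C6 first, because C3 would be the more accessible terminal carbon. The forecaster expected C4-C2 to lag, with the alkyl groups on C2 making that carbon electron-rich but hard to reach. The forecaster argued that the ring would close unevenly. At the saddle point C3-C6 should be close to a stretched single bond, while C4-C2 should still be long. It guessed a length for each. One bond would be largely formed and the other barely begun, so the forecaster judged the transition state central.

On the barrier, the forecaster thought the gas phase would give a polar transition state no support. It reasoned that the alkyl groups would help the nucleophilic partner. It thought they would also impede the second bond and make C6 somewhat less electrophilic. Counting from the weakly bound complex, it guessed a figure for the climb.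

Now the saddle point itself. The search ends on a structure with a single imaginary frequency of 195i cm-1. The path has a single stage.

Take the geometry one bond at a time. The optimised structure has C3-C6 measuring 1.64 Å at the transition state. The forecast of 1.88 Å for C3-C6 was 0.24 Å too long.

The second new bond comes to C4-C2 measuring 2.68 Å. The forecast of 2.70 Å for C4-C2 was 0.02 Å too long, which counts as a hit.

For scale, the ring in the minimum at the far end has C3-C6 measuring 1.54 Å at the product end of the path and C4-C2 measuring 1.55 Å.

How far along is each bond, then? By bond order is meant the Wiberg bond order in the IAO basis, by charge the IAO charge, at B3LYP-D3(BJ)/def2-SVP. The saddle point carries C3-C6 with a bond order of 0.75 at the transition state and C4-C2 with a bond order of 0.15. The bonds drawn double in the two ketenes stand at C3-C4 with a bond order of 1.19 and C2-C6 with a bond order of 1.42. C3-C6 stands at 80% of its change in bond order, and C4-C2 stands at 16% of its change in bond order. The two forming bonds have made 48% of their change in bond order on average. The blind forecast that the transition state would be central holds: the saddle point is central.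

Back to the imaginary mode for a moment. Of the stretching of the two forming bonds in the imaginary mode, C3-C6 makes up 18%, and of the stretching of the two forming bonds in the imaginary mode, C4-C2 makes up 82%.

Next, the charge between the two molecules. Partner A has given up 0.41 e of charge at the transition state, and partner B has taken up 0.41 e of charge at the transition state. Atom by atom, the path runs from a charge of -0.35 e on C3 at the reactant end of the path to a charge of -0.21 e on C3 at the transition state. The partner atom of that bond runs from a charge of 0.40 e on C6 at the reactant end of the path to a charge of 0.27 e on C6 at the transition state. As for the frontier orbitals, the gap from the HOMO of partner B to the LUMO of partner A at B3LYP-D3(BJ)/def2-SVP, 4.9 eV, is smaller than the gap from the HOMO of partner A to the LUMO of partner B at B3LYP-D3(BJ)/def2-SVP, 5.5 eV.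

Now energies. Unless something else is named, an energy here is an electronic energy at ωB97X-D/def2-TZVP on geometries from B3LYP-D3(BJ)/def2-SVP in the gas phase, and a barrier is counted from the complex of the two partners.

The place to begin is the cost of bending each molecule into its saddle-point shape: the electronic distortion energy of partner A at B3LYP-D3(BJ)/def2-SVP in the gas phase, 13.8 kcal/mol, is smaller than that of partner B, 36.4 kcal/mol. Against that cost stands an electronic interaction energy of -33.1 kcal/mol between the two distorted partners at the transition state at B3LYP-D3(BJ)/def2-SVP in the gas phase. Over the whole step the calculation arrives at a reaction energy in electronic energy between the minima at the two ends of the path at ωB97X-D/def2-TZVP//B3LYP-D3(BJ)/def2-SVP in the gas phase that comes to -28.2 kcal/mol.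

The climb itself comes next. With the saddle point and the minima on both sides kept as optimised at B3LYP-D3(BJ)/def2-SVP, the barrier in electronic energy above the complex of the two partners in the gas phase comes to 22.2 kcal/mol at B3LYP-D3(BJ)/def2-SVP, 24.3 kcal/mol at B3LYP/6-31G(d), 23.9 kcal/mol at B3LYP-D3(BJ)/def2-TZVP, 24.9 kcal/mol at ωB97M-V/def2-TZVP and 25.3 kcal/mol at ωB97X-D/def2-TZVP. The blind forecast of 26.0 kcal/mol for the barrier in electronic energy above the complex of the two partners at ωB97X-D/def2-TZVP//B3LYP-D3(BJ)/def2-SVP in the gas phase was 0.7 kcal/mol too high, which counts as a hit.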